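I look at the step as drawn: `O=C(C1CC1)[C@H]1C[C@H:2]2[CH:7]=[CH:8][C@@H:5]1[N:4]=[N:9]2>>O=C(C1CC1)[C@H]1C[CH:2]=[CH:7][CH:8]=[CH:5]1.[N:9]#[N:4]`. C2 carries N9 and is bonded to C7 and to a ring methylene. C5 carries N4 and is bonded to C8 and to the ring carbon that bears the cyclopropyl ketone. That ketone group therefore sits one carbon away from a reacting atom. The bridgeheads C2 and C5 are linked three ways: through the nitrogens N4 and N9, through the alkene carbons C7 and C8, and through the two saturated carbons. Two bonds break, C2-N9 and N4-C5. The drawn right side has double bonds at C2-C7 and C5-C8, a single bond at C8-C7, and a triple bond at N9-N4.

As drawn, from left to right, this step is a retro-Diels-Alder loss of dinitrogen from the bicyclic adduct of an azine and an alkene.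

How high should the climb be? The forecaster reasoned that carbon-nitrogen single bonds beside the nitrogen double bond would be weak. It argued that the developing triple bond should help the transition state. The forecaster thought the C7-C8 alkene would supply the pi component, so no biradical intermediate should be needed. It judged the acyl group a spectator. How far down should the products lie? The forecaster reasoned that dinitrogen would be an unusually stable fragment. It expected the opened framework and the conjugated diene to add to that gain.

Now I need energies. Energies are given in electronic energy at ωB97M-V/def2-TZVP//B3LYP-D3(BJ)/def2-SVP in the gas phase and a barrier is counted from the reactant at its lowest located minimum, unless something else is named. The calculation gives a barrier that comes to 10.1 kcal/mol above the reactant at its lowest located minimum, in electronic energy at ωB97M-V/def2-TZVP//B3LYP-D3(BJ)/def2-SVP in the gas phase. The blind forecast of 22.0 kcal/mol for the barrier in electronic energy above the reactant at its lowest located minimum at ωB97M-V/def2-TZVP//B3LYP-D3(BJ)/def2-SVP in the gas phase turned out 11.9 kcal/mol too high.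

I take the kinds of energy one at a time. Zero-point energy comes in, and I have a barrier that comes to 8.3 kcal/mol above the reactant at its lowest located minimum, in electronic energy with zero-point energy at ωB97M-V/def2-TZVP//B3LYP-D3(BJ)/def2-SVP in the gas phase. Thermal terms are my next stop, with a barrier that comes to 8.5 kcal/mol above the reactant at its lowest located minimum, in enthalpy at ωB97M-V/def2-TZVP//B3LYP-D3(BJ)/def2-SVP in the gas phase. Then I reach the free energy, and I write down a barrier that comes to 8.0 kcal/mol above the reactant at its lowest located minimum, in free energy (harmonic, 1 atm) at ωB97M-V/def2-TZVP//B3LYP-D3(BJ)/def2-SVP in the gas phase.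

Low modes are the next matter. The treatment after Grimme places each vibration's entropy between that of a harmonic oscillator and that of a free rotor, the softer the vibration the closer to the rotor, and it keeps zero-point energy and enthalpy harmonic. With it I get a barrier that comes to 8.1 kcal/mol above the reactant at its lowest located minimum, in free energy (low modes after Grimme, 1 atm) at ωB97M-V/def2-TZVP//B3LYP-D3(BJ)/def2-SVP in the gas phase.

The standard state is the last switch. Harmonic modes give a barrier that comes to 8.0 kcal/mol above the reactant at its lowest located minimum, in free energy (harmonic, 1 M) at ωB97M-V/def2-TZVP//B3LYP-D3(BJ)/def2-SVP in the gas phase. Grimme's treatment gives a barrier that comes to 8.1 kcal/mol above the reactant at its lowest located minimum, in free energy (low modes after Grimme, 1 M) at ωB97M-V/def2-TZVP//B3LYP-D3(BJ)/def2-SVP in the gas phase.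

Where does the step lead? The path ends with a reaction energy of -38.3 kcal/mol between the minima at the two ends of the path, in electronic energy at ωB97M-V/def2-TZVP//B3LYP-D3(BJ)/def2-SVP in the gas phase. I also find a reaction energy of -36.2 kcal/mol between the minima at the two ends of the path, in electronic energy at B3LYP-D3(BJ)/def2-SVP in the gas phase. I finish with a reaction energy of -36.9 kcal/mol between the separate, relaxed molecules of the two sides, in electronic energy at ωB97M-V/def2-TZVP//B3LYP-D3(BJ)/def2-SVP in the gas phase. The blind forecast of -46.0 kcal/mol for the reaction energy in electronic energy between the separate, relaxed molecules of the two sides at ωB97M-V/def2-TZVP//B3LYP-D3(BJ)/def2-SVP in the gas phase turned out 9.1 kcal/mol too low.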